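`C[Si:4](C)(C)[N:5]1C[C@H](C2CC2)[C:8]1=[O:7]`

A trimethylsilyl group sits on N5, the nitrogen of a four-membered lactam ring, and the neighbouring ring atom C8 is a carbonyl carbon bearing O7: `C[Si:4](C)(C)[N:5]1C[C@H](C2CC2)[C:8]1=[O:7]>>C[Si:4](C)(C)[O:7][C:8]1=[N:5]C[C@@H]1C1CC1`. As drawn, from left to right, this step is a 1,3-shift of a silyl group from nitrogen to oxygen.

In the reactant, the ring runs from N5 through a methylene carbon and a methine carbon to C8, and C8 is bonded back to N5. The methine carbon carries a cyclopropyl group and a hydrogen. It stands next to C8 and is the one stereocentre of the ring. N5 has three neighbours, Si4, C8 and the methylene carbon, so it bears no hydrogen. Si4 has four bonds, three to methyl carbons and one to N5. O7 is bonded to C8 alone, by a double bond, and carries no other group. The atoms Si4, N5, C8 and O7 thus form an open chain, with silicon at one end and oxygen at the other.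

Between the two structures, Si4-N5 breaks and Si4-O7 forms. N5-C8 rises to a double bond, and C8-O7 drops to a single bond. The product keeps the four-membered ring, which now holds a carbon-nitrogen double bond. O7 links C8 to Si4, so C8 bears a trimethylsilyloxy group, and N5 bears no group outside the ring. The cyclopropyl group remains on the methine carbon, and the configuration of that carbon is the same on both sides of the arrow.

The geometries come from B3LYP-D3(BJ)/def2-SVP; the barriers, electronic energies in the gas phase, count from the reactant at its lowest located minimum. This step's barrier reads 38.6 kcal/mol at B3LYP-D3(BJ)/def2-SVP and 34.7 kcal/mol at ωB97M-V/def2-TZVP, a move by -3.9 kcal/mol. That move has a median of -2.1 kcal/mol in its class (77 steps computed alike) and runs from -3.8 kcal/mol to -1.5 kcal/mol in eight of ten: this step lies under the lower end of that span. For a next step of this class computed alike: add the class's median to the barrier at B3LYP-D3(BJ)/def2-SVP and allow for 1.7 kcal/mol: so near the sum came to the barrier at ωB97M-V/def2-TZVP in eight of ten or more of these steps. For this step the sum did not come within the allowance: 36.5 kcal/mol, 1.8 kcal/mol from its barrier at ωB97M-V/def2-TZVP.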